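`C[S@:7]([CH2:3][CH:6]=[CH2:9])=[N:4]S(=O)(=O)C1CCC1`

You keep saying "the barrier" of this step, but which number is that, when several can be quoted for one saddle point?

Start with the bonds that have to be made and broken, C9-N4 and C3-S7, and read them off the reaction as drawn: `C[S@:7]([CH2:3][CH:6]=[CH2:9])=[N:4]S(=O)(=O)C1CCC1>>C[S:7][N:4](S(=O)(=O)C1CCC1)[CH2:9][CH:6]=[CH2:3]`. C9-N4 forms and C3-S7 breaks. Along the allyl chain, C6-C3 rises to a double bond and C9-C6 drops to a single bond; outside that chain, S7-N4 also drops to a single bond. The sulfur keeps its methyl group, and the nitrogen keeps its sulfonyl group, which carries a four-membered carbon ring.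

The step drawn here, read from left to right, is a [2,3] rearrangement of an allyl sulfilimine to an N-allyl sulfenamide.

Your question now splits into parts. How high does the saddle point stand over the reactant? How far does that figure move from one kind of energy to the next? And how far does it move when the geometries stay and the level changes?

Before any energy, the terms: the setting, unless another is named: electronic energy, ωB97M-V/def2-TZVP//B3LYP-D3(BJ)/def2-SVP, the gas phase, with a barrier measured from the reactant at its lowest located minimum. The climb to the saddle point comes out as a barrier of 20.5 kcal/mol at ωB97M-V/def2-TZVP//B3LYP-D3(BJ)/def2-SVP in the gas phase, in electronic energy, above the reactant at its lowest located minimum.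

Now walk from one kind of energy to the next. Zero-point energy enters first, and the calculation places a barrier of 19.5 kcal/mol at ωB97M-V/def2-TZVP//B3LYP-D3(BJ)/def2-SVP in the gas phase, in electronic energy with zero-point energy, above the reactant at its lowest located minimum on this step. Enthalpy comes next, with a barrier of 19.3 kcal/mol at ωB97M-V/def2-TZVP//B3LYP-D3(BJ)/def2-SVP in the gas phase, in enthalpy, above the reactant at its lowest located minimum. Free energy stands beside it, with a barrier of 19.7 kcal/mol at ωB97M-V/def2-TZVP//B3LYP-D3(BJ)/def2-SVP in the gas phase, in free energy (harmonic, 1 atm), above the reactant at its lowest located minimum.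

The treatment of low modes after Grimme gives each vibration an entropy between that of a harmonic oscillator and that of a free rotor, closer to the rotor the softer the vibration, while zero-point energy and enthalpy stay harmonic. With that treatment the step shows a barrier of 19.8 kcal/mol at ωB97M-V/def2-TZVP//B3LYP-D3(BJ)/def2-SVP in the gas phase, in free energy (low modes after Grimme, 1 atm), above the reactant at its lowest located minimum.

The standard state is the remaining thing to vary. The harmonic treatment then has a barrier of 19.7 kcal/mol at ωB97M-V/def2-TZVP//B3LYP-D3(BJ)/def2-SVP in the gas phase, in free energy (harmonic, 1 M), above the reactant at its lowest located minimum. The treatment after Grimme has a barrier of 19.8 kcal/mol at ωB97M-V/def2-TZVP//B3LYP-D3(BJ)/def2-SVP in the gas phase, in free energy (low modes after Grimme, 1 M), above the reactant at its lowest located minimum.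

Now hold the structures still and vary only the level. Keeping the structures of the saddle point and of the minima on both sides as B3LYP-D3(BJ)/def2-SVP gave them, the barrier in electronic energy above the reactant at its lowest located minimum in the gas phase is 12.4 kcal/mol at B3LYP-D3(BJ)/def2-SVP, 16.9 kcal/mol at M06-2X/6-311+G(d,p), 15.0 kcal/mol at PBE0-D3(BJ)/def2-SVP, 18.0 kcal/mol at ωB97X-D/6-311+G(d,p) and 20.5 kcal/mol at ωB97M-V/def2-TZVP.

Three of these levels can also be read as shifts from the level that made the geometries. For the first of them, set against B3LYP-D3(BJ)/def2-SVP, PBE0-D3(BJ)/def2-SVP//B3LYP-D3(BJ)/def2-SVP raises the barrier, counted from the reactant at its lowest located minimum, by 2.6 kcal/mol; both barriers are in electronic energy in the gas phase. For the second, set against B3LYP-D3(BJ)/def2-SVP, M06-2X/6-311+G(d,p)//B3LYP-D3(BJ)/def2-SVP raises the barrier, counted from the reactant at its lowest located minimum, by 4.5 kcal/mol; both barriers are in electronic energy in the gas phase. For the third, set against B3LYP-D3(BJ)/def2-SVP, ωB97X-D/6-311+G(d,p)//B3LYP-D3(BJ)/def2-SVP raises the barrier, counted from the reactant at its lowest located minimum, by 5.6 kcal/mol; both barriers are in electronic energy in the gas phase.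

And where does the step lead?

The step has a reaction energy of -19.2 kcal/mol at ωB97M-V/def2-TZVP//B3LYP-D3(BJ)/def2-SVP in the gas phase, in electronic energy, between the minima at the two ends of the path. It also has a reaction energy of -25.6 kcal/mol at B3LYP-D3(BJ)/def2-SVP in the gas phase, in electronic energy, between the minima at the two ends of the path.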